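The step `[NH:4]=[CH2:9].CN(N)[C:5](O)([OH:2])[CH2:1]C>>CN(N)[C:5](O)=[O:2].C[CH2:1][CH2:9][NH2:4]` has two bonds to make, C9-C1 and N4-H2, and two to break, C1-C5 and H2-O2. The steps of its class are taken from two public data sets and computed anew: those in which the same pattern of bonds between the same elements forms, breaks and changes in order. One reactant, `[NH:4]=[CH2:9]`, is methanimine: its C9-N4 double bond joins a carbon that carries two hydrogens to a nitrogen that carries one. The other reactant, `CN(N)[C:5](O)([OH:2])[CH2:1]C`, is built around the saturated carbon C5, which has four single bonds. One goes to O2, which bears H2, and one to a second hydroxyl oxygen that has no label. A third goes to a nitrogen that bears a methyl group and an amino group, and the fourth goes to C1, the methylene carbon of an ethyl group. C5 therefore holds two hydroxyl groups on one carbon, and the step uses the one at O2. In the same step, C1-C5 breaks and C1 becomes bonded to C9 through the new bond C9-C1, while H2-O2 breaks and H2 becomes bonded to N4 through the new bond N4-H2. C5-O2 rises to a double bond, and C9-N4 drops to a single bond. At the saddle point the reacting atoms form a ring of six atoms: C1, C5, O2, H2, N4 and C9. Two molecules result. In the carbamic acid `CN(N)[C:5](O)=[O:2]`, C5 now bears a carbonyl oxygen, O2, beside its remaining hydroxyl group and the substituted nitrogen. In propylamine, `C[CH2:1][CH2:9][NH2:4]`, a three-carbon chain is new, C9 bears C1, and N4 bears two hydrogens, the former H2 among them.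
On geometries from B3LYP-D3(BJ)/def2-SVP throughout: electronic energies in the gas phase, with barriers from the separated molecules. -7.0 kcal/mol: by so much this step's barrier moves from B3LYP/def2-SVP, 54.2 kcal/mol, to B3LYP-D3(BJ)/def2-SVP, 47.2 kcal/mol. In its class, 130 steps computed alike, the same change comes to -6.7 kcal/mol in the median and to between -8.1 kcal/mol and -5.5 kcal/mol in eight of ten: this step lies inside that span. Add the class's median to a barrier at B3LYP/def2-SVP: in eight of ten or more of these steps the sum lay within 1.4 kcal/mol of the barrier at B3LYP-D3(BJ)/def2-SVP; on a next step of the class allow for as much. This step's own sum, 47.5 kcal/mol, misses its barrier at B3LYP-D3(BJ)/def2-SVP by 0.3 kcal/mol: within the allowance; without the median added the miss is 7.0 kcal/mol; this step is one of the 130 steps counted.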